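To the forecaster the two structures were a pair of ketenes. I write the step down: `COC(C)=[C:1]=[O:9].C[C:4](F)=[C:5]=O>>CO/C(C)=[C:1]1/[O:9][C:5](=O)[C@@:4]1(C)F`. The step drawn here, read from left to right, is a [2+2] cycloaddition of two ketenes to a 4-alkylidene beta-lactone (the diketene type). Partner A is `COC(C)=[C:1]=[O:9]`, which bears C1 and O9, and partner B is `C[C:4](F)=[C:5]=O`, which bears C4 and C5.

I read the drawing atom by atom. C1 is the central carbon of partner A, and O9 is its oxygen. C5 is the central carbon of partner B. C4 carries the methyl group and the fluorine. The carbon next to C1 bears a methoxy group and a methyl group. Two bonds form: C4-C1 and C5-O9. C4-C5 drops to a single bond. C1-O9 drops to a single bond. The drawn product has a four-membered ring. I commit to this reading before I touch any number.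

Now I go through the forecaster's reasoning. The forecaster reasoned that these two bonds would not form in step. It reasoned that C4 would be the nucleophilic end of its ketene. It reasoned that C1 would be the electrophilic site of the other. The forecaster expected C4-C1 to lead, with O9 swinging in toward C5 afterwards. It expected a C4-C1 distance clearly on the way to a single bond. It expected a C5-O9 distance a good deal longer.

The forecaster assumed that the methoxy group would dampen the electrophilicity of C1. It assumed that the fluorine would withdraw density from the attacking carbon C4. Both groups should raise the barrier somewhat against an unsubstituted pairing. The forecaster pictured a ring only partly formed. It pictured the cumulene units as only partly bent. It concluded that the transition state would be central.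

Now I turn to the calculation, and I begin with the saddle point it locates. That structure has a single imaginary frequency of 400i cm-1. Of the stretching of the two forming bonds in the imaginary mode, C4-C1 makes up 72%.

I take the carbon-carbon contact next. Here the optimised structure has a C4-C1 distance of 1.98 Å at the transition state. The forecast of 2.05 Å for C4-C1 came out 0.07 Å too long, which counts as a hit. The same atoms then show a C4-C1 distance of 1.51 Å at the product end of the path.

Now the contact on the oxygen side. In the calculation this pair has a C5-O9 distance of 2.42 Å at the transition state. The forecast of 2.35 Å for C5-O9 came out 0.07 Å too short, which counts as a hit. Then comes a C5-O9 distance of 1.39 Å at the product end of the path.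

Distances are one scale. I want a second one, for bonding. Charges are IAO charges and bond orders are Wiberg bond orders in the IAO basis, at B3LYP-D3(BJ)/def2-SVP. The two new contacts show C4-C1 with a bond order of 0.38 at the transition state and C5-O9 with a bond order of 0.11. The two drawn double bonds carry C4-C5 with a bond order of 1.28 and C1-O9 with a bond order of 1.61.

I put the new contacts on a scale from start to finish. C4-C1 has covered 39% of the way to its product bond order, and C5-O9 has covered 11% of the way to its product bond order. On average the two forming bonds stand at 25% of their change in bond order. Where on the path does the saddle point stand? The blind forecast that the transition state would be central does not hold: the saddle point is early. Along the path C4-C1 changes before C5-O9, and along the path the bonds change in one stage.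

Next I ask how the electrons move between the partners. The gap from the HOMO of partner B to the LUMO of partner A at B3LYP-D3(BJ)/def2-SVP, 4.8 eV, is larger than the gap from the HOMO of partner A to the LUMO of partner B at B3LYP-D3(BJ)/def2-SVP, 4.0 eV. I follow the charge. Partner B has given up 0.32 e of charge at the transition state, and partner A has taken up 0.32 e of charge at the transition state.

Last come the energies. Barriers are counted from the complex of the two partners; unless something else is named they are given in electronic energy, in the gas phase, at ωB97M-V/def2-TZVP//B3LYP-D3(BJ)/def2-SVP. For the whole step I write down a -47.4 kcal/mol reaction energy in electronic energy between the minima at the two ends of the path at ωB97M-V/def2-TZVP//B3LYP-D3(BJ)/def2-SVP in the gas phase. Then I split the climb into distortion and interaction. The 14.1 kcal/mol of electronic energy to distort partner A, the 10.5 kcal/mol of electronic energy to distort partner B and the electronic interaction energy of -17.3 kcal/mol between them add up to the barrier of 7.3 kcal/mol in electronic energy above the separated molecules at B3LYP-D3(BJ)/def2-SVP in the gas phase. Does the medium move that climb? Going from the gas phase to the SMD (solvation model based on density) continuum model of acetonitrile at B3LYP-D3(BJ)/def2-SVP, in electronic energy, moves the barrier, counted from the separated molecules, by 0.9 kcal/mol, which counts as about the same. Now I go back to the complex of the two partners as my starting point. There the calculation has a barrier in electronic energy above the complex of the two partners at B3LYP-D3(BJ)/def2-SVP in the gas phase that comes to 14.6 kcal/mol. One caution: in a basis of this size each partner borrows the other's basis functions once the two are close, which lowers the complex and the transition state by a few kcal/mol against the separated molecules (basis-set superposition). My final figure is a barrier in electronic energy above the complex of the two partners at ωB97M-V/def2-TZVP//B3LYP-D3(BJ)/def2-SVP in the gas phase that comes to 14.8 kcal/mol. The blind forecast of 25.0 kcal/mol for the barrier in electronic energy above the complex of the two partners at ωB97M-V/def2-TZVP//B3LYP-D3(BJ)/def2-SVP in the gas phase came out 10.2 kcal/mol too high.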